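Start with what is on the drawing: `c1cc(ccc1N(C)C)/C=C/[C:9](=O)/[CH:8]=[CH:7]/c1c(cccc1)[N+]([O-])=O.[S-:3]CC(OC)=O>>c1ccc(c(c1)[C@H:7]([S:3]CC(=O)OC)/[CH:8]=[C:9](\C=C\c1ccc(N(C)C)cc1)[O-])[N+](=O)[O-]`. On the left sit the substrate, a ketone with two alkene arms, and the thioglycolate thiolate, with its negative charge on S3. One arm carries a ring with a dimethylamino group; the other, through C8 and C7, carries a ring with a nitro group ortho to the link. On the right S3 is bonded to C7, and the negative charge sits on the oxygen on C9. C7-S3 forms, C8-C7 and the carbonyl bond from C9 to oxygen drop to single bonds and C9-C8 becomes double. The reaction is a conjugate addition of a thiolate to an unsaturated carbonyl compound.

The forecaster had the structures, the changing bonds, the method and the questions, and no number. The forecaster reasoned that one bond forming with no proton moving should give a single barrier. In the gas phase the forecaster reasoned that nothing holds the charge back, so an anionic addition of this kind should have a small intrinsic barrier. Three things should push it up from the lowest values. The forecaster expected some of the attraction between the thiolate and the nitrophenyl ring to be lost at the top. The neighbouring ester group should weaken the sulfur as a nucleophile, and attack at C7 should cost conjugation between the aryl ring and the enone. Against that, the nitro group should make the aryl-bearing alkene a stronger electrophile, and it might help carry negative charge. The dimethylamino group was thought to act mainly on the far arm, so the nitrophenyl arm should remain the better acceptor. With a large, polarizable sulfur, the forecaster expected the forming C7-S3 bond to be long at the transition state, well beyond its length in the product.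

OrbMol v2 (a neural network potential) produced the geometries and energies. The potential was fitted to ωB97M-V/def2-TZVPD. A small network taught on like steps at the potential's target DFT level corrected geometries and energies alike. Throughout, energies are gas-phase electronic energy, counted from the two partners' complex. This addition has a barrier of 4.2 kcal/mol. The blind forecast of 8.0 kcal/mol for the barrier turned out 3.8 kcal/mol too high. For the step as a whole there is a reaction energy of 0.5 kcal/mol from one end of the path to the other. The start is one located arrangement of the partners, in one conformer, which need not be the lowest.

Now for the saddle point itself. GFN2-xTB provided charges and Wiberg bond orders. The thioglycolate thiolate has given up electron density at the saddle point, and the substrate has taken up electron density at the saddle point. The transition state has a C7-S3 bond order of 0.45 in the transition structure, beside a C8-C7 bond order of 1.38 and a C9-C8 bond order of 1.25.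

That leaves the length of the new bond. The product gives the reference, with C7-S3 of length 1.89 Å at the product end. The saddle point has C7-S3 of length 2.25 Å. The guess of 2.40 Å for C7-S3 lay 0.15 Å too long. The saddle point lies below the separated partners.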